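Look at this reaction with me, and start with the groups. Here is the acetyl member as drawn: `C/[N+:2]([CH2-:4])=[CH:6]/[C:7](C)=O.CS[C:3]#[C:1]C>>CS[C:3]1=[C:1](C)[C@@H:6]([C:7](C)=O)[N:2](C)[CH2:4]1`. The reactant `[CH2-:4]/[N+:2](C)=[CH:6]\[C:7](C)=O` has a methyl group on N2, a methylene end at C4, and on C6 an acetyl group, whose carbonyl carbon is C7. Its partner, `C[C:1]#[C:3]SC`, has a methyl group on C1 and a methylthio group on C3, with C1-C3 drawn as a triple bond.

What do all five members share? Two new bonds form, C6-C1 and C4-C3, N2-C6 drops from a double to a single bond, and C1-C3 is drawn double in the product. Each product, as drawn, holds a ring of five atoms: N2, C4, C3, C1 and C6.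

What changes? Only the group on C6, the atom that takes up the new bond to C1. The other four reactants are `[CH2-:4]/[N+:2](C)=[CH:6]\C` with a methyl group on C6, `[CH2-:4]/[N+:2](C)=[CH:6]\CC` with an ethyl group, `[CH2:6]=[N+:2]([CH2-:4])C` with hydrogen, and `C=C/[CH:6]=[N+:2](\[CH2-:4])C` with a vinyl group. How do they sort? The methyl and ethyl members put a saturated carbon on C6. The acetyl and vinyl members put on C6 a carbon that carries a double bond, to oxygen in one and to carbon in the other. The hydrogen member has no carbon group on C6 at all: C6 is a methylene end, like C4.

How high is each barrier? Unless the sentence names something else, read every energy as electronic energy at ωB97M-V/def2-TZVP on geometries from B3LYP-D3(BJ)/def2-SVP in the gas phase and every barrier as measured from the separated molecules. The highest barrier in electronic energy above the separated molecules at ωB97M-V/def2-TZVP//B3LYP-D3(BJ)/def2-SVP in the gas phase in the series is 5.5 kcal/mol, for the acetyl member. Turn to the saturated carbon on C6: the barrier in electronic energy above the separated molecules at ωB97M-V/def2-TZVP//B3LYP-D3(BJ)/def2-SVP in the gas phase for the methyl member, 0.2 kcal/mol, and that for the ethyl member, 0.4 kcal/mol, are about the same. Then the hydrogen and vinyl members: the barrier in electronic energy above the separated molecules at ωB97M-V/def2-TZVP//B3LYP-D3(BJ)/def2-SVP in the gas phase for the hydrogen member, -1.5 kcal/mol, and that for the vinyl member, -0.8 kcal/mol, are about the same. Across all five, the calculation spans a range of 7.0 kcal/mol between the lowest and the highest value of the barrier in electronic energy above the separated molecules at ωB97M-V/def2-TZVP//B3LYP-D3(BJ)/def2-SVP in the gas phase in the series.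

Which other quantity moves from member to member with these barriers? Take the energy between the two sides of each reaction. The calculation arrives at a reaction energy of -71.5 kcal/mol in electronic energy between the separate, relaxed molecules of the two sides at ωB97M-V/def2-TZVP//B3LYP-D3(BJ)/def2-SVP in the gas phase for the acetyl member. Next stands a reaction energy of -85.4 kcal/mol in electronic energy between the separate, relaxed molecules of the two sides at ωB97M-V/def2-TZVP//B3LYP-D3(BJ)/def2-SVP in the gas phase for the methyl member. Beside it stands a reaction energy of -86.4 kcal/mol in electronic energy between the separate, relaxed molecules of the two sides at ωB97M-V/def2-TZVP//B3LYP-D3(BJ)/def2-SVP in the gas phase for the ethyl member. Then comes a reaction energy of -87.1 kcal/mol in electronic energy between the separate, relaxed molecules of the two sides at ωB97M-V/def2-TZVP//B3LYP-D3(BJ)/def2-SVP in the gas phase for the hydrogen member. There is also a reaction energy of -82.5 kcal/mol in electronic energy between the separate, relaxed molecules of the two sides at ωB97M-V/def2-TZVP//B3LYP-D3(BJ)/def2-SVP in the gas phase for the vinyl member. Does the reaction energy go along with the barrier here?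

Among the five members, in five of the six pairs that differ in both, the lower barrier in electronic energy above the separated molecules at ωB97M-V/def2-TZVP//B3LYP-D3(BJ)/def2-SVP in the gas phase goes with the lower reaction energy between the separate, relaxed molecules of the two sides, in the other one with the higher; in one further pair the barrier differs though the reaction energy does not.

Now the two new bonds at the transition state. By bond order is meant the Wiberg bond order in the IAO basis, by charge the IAO charge, at B3LYP-D3(BJ)/def2-SVP. Where on the path does that point lie? The transition state is early in all five members. Which of the two distances is the greater in each member? C6-C1 at the transition state of the acetyl member, 2.51 Å, is longer than C4-C3, 2.32 Å. C4-C3 at the transition state of the methyl member, 2.56 Å, is longer than C6-C1, 2.43 Å, and C4-C3 at the transition state of the ethyl member, 2.58 Å, is longer than C6-C1, 2.46 Å. How far has each bond come in these two? C6-C1 and C4-C3 are about equally far along at the transition state of the methyl member, and C6-C1 and C4-C3 are about equally far along at the transition state of the ethyl member. For the hydrogen member, C4-C3 at the transition state of the hydrogen member, 2.60 Å, is longer than C6-C1, 2.50 Å, and C6-C1 and C4-C3 are about equally far along at the transition state of the hydrogen member. With the vinyl group on C6, C6-C1 at the transition state of the vinyl member, 2.59 Å, is longer than C4-C3, 2.37 Å. And the C4-C3 distance at the transition state, does it go along with the barrier?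

Among the five members, in five of the six pairs that differ in both, the lower barrier in electronic energy above the separated molecules at ωB97M-V/def2-TZVP//B3LYP-D3(BJ)/def2-SVP in the gas phase goes with the longer C4-C3 distance at the transition state, in the other one with the shorter; in one further pair the barrier differs though that distance does not.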